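`CC(C)O[C:4]([N:6](C)[CH2:9][CH:5]=[CH2:8])=[CH2:3]`

Let us start with the bonds. C3-C8 forms and N6-C9 breaks, and these two events join the two ends of the molecule in a different way. We draw the reactant, `CC(C)O[C:4]([N:6](C)[CH2:9][CH:5]=[CH2:8])=[CH2:3]`. C3 is the methylene end of the double bond to C4, and C4 carries both the isopropoxy group and N6. N6 holds a methyl group and the allyl chain, which runs from C9 through C5 to the terminal methylene C8. In the product, `CC(C)O/[C:4](=[N:6]/C)[CH2:3][CH2:8][CH:5]=[CH2:9]`, the chain hangs on C3 through C8. Around these two events the drawn double bonds move along. C3-C4 drops to a single bond, C4-N6 rises to a double bond, C5-C8 drops to a single bond, and C9-C5 rises to a double bond. At the transition state the reacting atoms form a ring of six atoms, a chair.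

Now the question on the board: how high is the barrier? And behind it a second one: high above what, and according to which level of theory? One saddle point can carry several numbers, all of them correct. We fix a convention before writing any energy: what follows is electronic energy at ωB97M-V/def2-TZVP on geometries from B3LYP-D3(BJ)/def2-SVP in the gas phase wherever nothing else is named, with each barrier counted from the reactant at its lowest located minimum.

With that settled, the climb to the chair comes out as a barrier of 34.5 kcal/mol in electronic energy above the reactant at its lowest located minimum at ωB97M-V/def2-TZVP//B3LYP-D3(BJ)/def2-SVP in the gas phase.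

From where else can we count? The path that leads back from the saddle point ends in a minimum of its own on the reactant side. Counted from there, the calculation gives a barrier of 32.8 kcal/mol in electronic energy above the minimum at the reactant end of the path at ωB97M-V/def2-TZVP//B3LYP-D3(BJ)/def2-SVP in the gas phase.

What do other levels say for the same geometries? Side by side, keeping the structures of the saddle point and of the minima on both sides as B3LYP-D3(BJ)/def2-SVP gave them, the barrier in electronic energy above the reactant at its lowest located minimum in the gas phase is 30.9 kcal/mol at B3LYP-D3(BJ)/def2-SVP, 29.8 kcal/mol at B3LYP-D3(BJ)/def2-TZVP, 37.2 kcal/mol at ωB97X-D/def2-SVP and 34.5 kcal/mol at ωB97M-V/def2-TZVP. Taking the geometry's own level as the reference, set against B3LYP-D3(BJ)/def2-SVP, B3LYP-D3(BJ)/def2-TZVP//B3LYP-D3(BJ)/def2-SVP lowers the barrier, counted from the reactant at its lowest located minimum, by 1.1 kcal/mol, both in electronic energy in the gas phase. For the other functional in the small basis, set against B3LYP-D3(BJ)/def2-SVP, ωB97X-D/def2-SVP//B3LYP-D3(BJ)/def2-SVP raises the barrier, counted from the reactant at its lowest located minimum, by 6.3 kcal/mol, both in electronic energy in the gas phase.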